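The forecaster thought of one picture on seeing `COC(=O)[N:2]=[N+:8]=[N-:3].C[C:9](C=O)=[CH2:4]>>COC(=O)[N:2]1[N:8]=[N:3][C@:9](C)(C=O)[CH2:4]1`: a single closing move in which two new bonds would form across the ends of the azide and the alkene. As drawn, from left to right, this step is a 1,3-dipolar cycloaddition of an azide to an alkene. Partner A is `COC(=O)[N:2]=[N+:8]=[N-:3]`, which bears N2, N3 and N8, and partner B is `[CH2:4]=[C:9](C)C=O`, which bears C4 and C9.

What can be read from the drawing before anything is assumed? N2 carries the ester group, N8 stands in the middle of the azide chain, and N3 is its terminal nitrogen. C4 is the methylene end of the alkene, and C9 carries a methyl group and a formyl group. N2-C4 and N3-C9 are the two bonds that form, and the product holds a five-membered ring of N2, N8, N3, C9 and C4. C4-C9 drops to a single bond, and N2-N8 drops to a single bond.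

Which atom should seek which? The forecaster reasoned that the formyl group would pull electron density out of the double bond and make C4 the electrophilic site. It reasoned that N2 would be the nucleophilic end of the azide and that N3 would be its electrophilic end. The forecaster concluded that N2 should pair with C4 and that the two groups on C9 should hold N3 at the longer distance.

And how hard should the closure be? The forecaster argued that both partners looked electron-poor and that the orbital gap should not be especially small. It reasoned that the ester group would cost the azide some reactivity. The forecaster assumed that the azide would stay a willing dipole all the same. The forecaster inferred its figure for the barrier from these points. Where would the transition state lie? The forecaster pictured it as central, poised between reactant and product.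

Each of these claims needs its own test, and the new bonds come up for inspection now. The product ring has N2-C4 measuring 1.47 Å at the product end of the path. The optimised saddle point has N2-C4 measuring 2.07 Å at the transition state. The forecast of 2.15 Å for N2-C4 proved 0.08 Å too long, which counts as a hit.

The other new bond needs the same pair of numbers. The calculation has N3-C9 measuring 1.50 Å at the product end of the path. Its saddle point shows N3-C9 measuring 2.30 Å at the transition state. The forecast of 2.35 Å for N3-C9 proved 0.05 Å too long, which counts as a hit.

Distances give positions of atoms; how much bonding exists at that point? By bond order is meant the Wiberg bond order in the IAO basis, by charge the IAO charge, at B3LYP-D3(BJ)/def2-SVP. The calculation finds an N2-C4 bond order of 0.36 at the transition state and an N3-C9 bond order of 0.27. What remains of the bonds already present? The azide chain shows an N2-N8 bond order of 1.36 and an N8-N3 bond order of 2.19, and the alkene shows a C4-C9 bond order of 1.48.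

How far has the change gone, counted against the whole path? N2-C4 stands at 37% of its change in bond order, and N3-C9 stands at 28% of its change in bond order. The two forming bonds have made 33% of their change in bond order on average. The blind forecast that the transition state would be central does not hold: the transition state is early.

Does charge pass between the partners at that point? Partner A has taken up 0.03 e of charge at the transition state, and partner B has given up 0.03 e of charge at the transition state.

The energies remain to be examined. Energies are given in electronic energy at ωB97M-V/def2-TZVP//B3LYP-D3(BJ)/def2-SVP in the gas phase and a barrier is counted from the complex of the two partners, unless something else is named. What does deformation cost, and what does the contact between the partners return? The 19.8 kcal/mol of electronic energy to distort partner A, the 8.9 kcal/mol of electronic energy to distort partner B and the electronic interaction energy of -14.7 kcal/mol between them add up to the barrier of 14.0 kcal/mol in electronic energy above the separated molecules at B3LYP-D3(BJ)/def2-SVP in the gas phase. Which partner bears the greater share? The electronic distortion energy of partner A at B3LYP-D3(BJ)/def2-SVP in the gas phase, 19.8 kcal/mol, is larger than that of partner B, 8.9 kcal/mol.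

Where does the path lead, and by how many stages? The path has a single stage, and the calculation has a reaction energy that comes to -22.1 kcal/mol between the minima at the two ends of the path, in electronic energy at ωB97M-V/def2-TZVP//B3LYP-D3(BJ)/def2-SVP in the gas phase.

One question is still open: how high is the climb from the complex? The computed answer is a barrier of 25.4 kcal/mol above the complex of the two partners, in electronic energy at ωB97M-V/def2-TZVP//B3LYP-D3(BJ)/def2-SVP in the gas phase. The blind forecast of 21.5 kcal/mol for the barrier in electronic energy above the complex of the two partners at ωB97M-V/def2-TZVP//B3LYP-D3(BJ)/def2-SVP in the gas phase proved 3.9 kcal/mol too low.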